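The groups at the reacting atoms can be read straight off the drawing: `[N-:5]=[N+:7]=[O:8].CC(=O)[C:1]1=[CH:3]CCCC1>>CC(=O)[C@:1]12CCCC[C@H:3]1[O:8][N:7]=[N:5]2`. The step drawn here, read from left to right, is a 1,3-dipolar cycloaddition of nitrous oxide to an alkene. The alkene partner, `CC(=O)[C:1]1=[CH:3]CCCC1`, is a six-membered carbon ring with one double bond, C3-C1. C1 carries an acetyl group and a ring methylene, so it has no hydrogen. C3 carries one hydrogen and a ring methylene. The carbonyl carbon of the acetyl group is bonded directly to C1, and the carbonyl and the methyl group are drawn the same way on both sides of the arrow. So are the four ring methylenes that link C3 back round to C1. The other partner, `[N-:5]=[N+:7]=[O:8]`, is a chain of three atoms: N5 at one end with a formal negative charge, N7 in the middle with a formal positive charge, and O8 at the other end. Each link in the chain is drawn as a double bond. The two ends of this chain bond to the two alkene carbons: O8 to C3, the carbon with the hydrogen, and N5 to C1, the carbon with the acetyl group. O8-C3 forms and N5-C1 forms. C3-C1 drops to a single bond, and O8-N7 drops to a single bond. N5 and N7 are drawn doubly bonded on both sides of the arrow. The product, `CC(=O)[C@:1]12CCCC[C@H:3]1[O:8][N:7]=[N:5]2`, has a new ring running through C1, C3, O8, N7 and N5, fused to the carbon ring along C3-C1, and it carries no formal charge. C1 now bears the acetyl group and N5, C3 now bears O8 along with its hydrogen, and both carbons are drawn as stereocentres. Gas phase, electronic energies, barriers from the separated molecules; the geometries come from B3LYP-D3(BJ)/def2-SVP. 24.9 kcal/mol at B3LYP-D3(BJ)/def2-SVP, 29.2 kcal/mol at B3LYP-D3(BJ)/def2-TZVP: this step's barrier moves by +4.3 kcal/mol between the two. The class's own record, 75 steps computed alike: a median move of +3.5 kcal/mol, eight of ten from +3.0 kcal/mol to +4.0 kcal/mol: this step lies over the upper end of that span. What to allow for on a next step of this class computed alike: 0.5 kcal/mol around the barrier at B3LYP-D3(BJ)/def2-SVP with the class's median added, as in eight of ten or more of these steps. Tried on this step: 28.4 kcal/mol expected, 29.2 kcal/mol found at B3LYP-D3(BJ)/def2-TZVP: off by 0.8 kcal/mol, outside the allowance.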